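Bonds to make and break, read straight off `COC(OC)/[N:3]=[CH:9]/[CH:4]=[C:2](/C)[CH3:8]>>COC(OC)[NH:3]/[CH:9]=[CH:4]\[C:2](C)=[CH2:8]`: H8-N3 forms and H8-C8 breaks, which carries H8 from a carbon to a nitrogen. Now the starting molecule, piece by piece. It is an imine: N3 is double-bonded to C9, and C9 bears one hydrogen and connects onward to C4. C4 bears one hydrogen as well and is double-bonded to C2, so an imine and a carbon-carbon double bond stand in one conjugated chain, N3, C9, C4, C2. C2 carries two methyl groups. One of them is unlabelled; the other is C8, and H8 is one of its three hydrogens. On N3 sits a dimethoxymethyl group, a single carbon bearing two methoxy groups and a hydrogen. Along the chain the drawn bonds swap: C9-N3 drops to a single bond, C4-C9 rises to a double bond, C2-C4 drops to a single bond, and C8-C2 rises to a double bond. New in the product: N3 is an amine nitrogen bearing the former H8, and C8 is a methylene end with two hydrogens.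

We have computed 38 reactions of this reaction's class ourselves and counted them into a card (the numbers of one class's reactions, counted together); as drawn, each of them is a [1,5] sigmatropic shift of hydrogen from a methyl group, cis to the imine carbon and facing the lone pair of nitrogen, to the nitrogen of a 1-azadiene, giving a dienamine; without exception they start from an aldimine of 3-methylbut-2-enal with a carbon group on nitrogen or an N-methyl aldimine of a 2-substituted 3-methylbut-2-enal. Energies are electronic energies at ωB97M-V/def2-TZVP//B3LYP-D3(BJ)/def2-SVP in the gas phase; a barrier counts from the minimum at the reactant end of the path. The card's barriers have a median of 28.9 kcal/mol; eight of ten lie between 28.1 kcal/mol and 29.5 kcal/mol. With each member left out in turn, the median of the others misses its barrier by 0.5 kcal/mol on the mean and comes within two kcal/mol for 100% of them. The estimate for this reaction is 29.0 kcal/mol: the median of the members beside it. The calculation on this reaction itself puts the barrier at 28.8 kcal/mol. Held against the range that eight in ten of the card's barriers fill, this barrier lies inside it. At 0.2 kcal/mol too high, the estimate's miss is smaller than the card's mean error of 0.5 kcal/mol. At the saddle point, H8-N3 spans 1.31 Å to 1.33 Å over the card's middle eight tenths, is estimated at 1.32 Å and calculated at 1.32 Å; H8-C8 spans 1.39 Å to 1.41 Å over the card's middle eight tenths, is estimated at 1.40 Å and calculated at 1.41 Å.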